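Which bonds change when this alkene meets this peracid? Let us take it slowly, beginning with the groups at the reacting atoms in the reaction as drawn: `C/[CH:7]=[CH:3]/CO.Clc1ccc([C:6](=[O:9])[O:2][OH:5])cc1>>C[C@@H:7]1[C@@H:3](CO)[O:5]1.Clc1ccc([C:6]([OH:9])=[O:2])cc1`. As drawn, from left to right, this step is an epoxidation of an alkene by a peracid (the Prilezhaev reaction). In the alkene `C/[CH:7]=[CH:3]/CO`, C7 and C3 are the two carbons of the double bond, which is drawn trans. C7 carries a methyl group and one hydrogen. C3 carries a hydroxymethyl group and one hydrogen, which places the hydroxyl oxygen one carbon away from C3. Neither alkene carbon bears an oxygen directly. The peracid `Clc1ccc([C:6](=[O:9])[O:2][OH:5])cc1` has a para-chlorophenyl ring on its carbonyl carbon, C6. C6 holds O9 by a double bond and O2 by a single bond. O2 is joined to O5, the terminal oxygen of the peroxy group, and O5 carries H5. On the product side stand two molecules: `C[C@@H:7]1[C@@H:3](CO)[O:5]1` is the epoxide, and `Clc1ccc([C:6]([OH:9])=[O:2])cc1` is para-chlorobenzoic acid. Now for the bonds, one at a time. C7-O5 and C3-O5 are new, and they close the ring of C7, C3 and O5. O5-O2 breaks, and O5 passes from O2 to the two alkene carbons. C7-C3 drops to a single bond. O5-H5 breaks as well, and H5 passes from O5 to O9, where H5-O9 forms. O2-C6 rises to a double bond, and C6-O9 drops to a single bond. The two levels differ in how the energy is computed, not in the structures: the geometries are those of B3LYP-D3(BJ)/def2-SVP; electronic energies in the gas phase are used throughout; a reaction energy is the difference between the separate, relaxed molecules of the two sides. At B3LYP-D3(BJ)/def2-SVP this step's reaction energy is -53.5 kcal/mol; at ωB97M-V/def2-TZVP it is -55.0 kcal/mol; that is a shift of -1.5 kcal/mol. Over 503 counted steps of this class, the shift has its median at -2.0 kcal/mol; -2.8 kcal/mol to -1.4 kcal/mol holds eight of ten; this step, one of those counted, lies inside that span. Given a further step of the class, take 2.0 kcal/mol off the value at B3LYP-D3(BJ)/def2-SVP, and the result estimates that step's reaction energy at ωB97M-V/def2-TZVP, allowing 0.8 kcal/mol, that span's farthest reach from its median; the margin is on the shift between the two levels alone, not on how accurate either level is. Applied to this step, the rule turns -53.5 kcal/mol into -55.5 kcal/mol (less 2.0 kcal/mol), where ωB97M-V/def2-TZVP gives -55.0 kcal/mol, 0.5 kcal/mol away, inside the margin.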